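`CC(=O)OC[C:5]([N-:8][N+:6]#[C:1]C)=[O:4]`

Structures first. On the left, C1 carries a methyl group and a triple bond to N6. N6 bears the formal plus charge. Its other neighbour, N8, bears the formal minus charge. N8 is joined to C5, the carbonyl carbon, and O4 is the oxygen of that carbonyl. The remaining neighbour of C5 is a methylene group, and that methylene carries the ester group through its oxygen. The chain of atoms runs from C1 through N6 and N8 to C5, and on to O4. All of it lies in one molecule. C1 and O4 share no bond on the left.

Here is the reaction as drawn: `CC(=O)OC[C:5]([N-:8][N+:6]#[C:1]C)=[O:4]>>CC(=O)OC[c:5]1[n:8][n:6][c:1](C)[o:4]1`.

As drawn, from left to right, this step is a ring closure of an N-acyl nitrile imine to a 1,3,4-oxadiazole.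

I read the change off the two sides. One bond forms: C1-O4 closes the ring. The new ring has five atoms: two carbons, two nitrogens and one oxygen. C5-O4 drops to a single bond. N8-C5 gains double-bond character, and C1-N6 drops from a triple to a double bond. The formal charges are gone on the right. N6 and N8 stay joined and both sit in the ring. The methyl group stays on C1, and the ester group is drawn alike on both sides. I commit to that reading of the drawings. They leave the energies open, and the place of the transition state on the path.

Now the conventions. The level is B3LYP-D3(BJ)/def2-SVP in the gas phase and the energies are given in electronic energy, unless something else is named; a barrier is counted from the minimum at the reactant end of the path. By bond order is meant the Wiberg bond order in the IAO basis.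

My gauge is C1-O4. At 2% of the stretch of the path in which the bonds change the electronic energy at B3LYP-D3(BJ)/def2-SVP in the gas phase is 5.9 kcal/mol above the minimum at the reactant end of the path, with C1-O4 at 2.56 Å (bond order 0.11).

How high is the barrier? The step has a barrier in electronic energy above the minimum at the reactant end of the path at B3LYP-D3(BJ)/def2-SVP in the gas phase that comes to 6.9 kcal/mol. Beside it stands a barrier in electronic energy above the minimum at the reactant end of the path at ωB97M-V/def2-TZVP//B3LYP-D3(BJ)/def2-SVP in the gas phase that comes to 4.9 kcal/mol.

Where does the transition state lie? The transition state lies at 27% of the stretch of the path in which the bonds change.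

How far has the bond change come at that point? Judged by how far the bond change has come at the transition state, 16% (under 40% early, over 60% late), the transition state is early; the per cent of the stretch says where it lies on the way, which is another measure. The path has a single stage.

I note that and go back to the new bond. Where on the stretch does C1-O4 reach the midpoint of its change? C1-O4 reaches half of its change at 62% of the stretch of the path in which the bonds change.

I stay with C1-O4. At 95% of the stretch of the path in which the bonds change the electronic energy at B3LYP-D3(BJ)/def2-SVP in the gas phase is 20.5 kcal/mol below the minimum at the reactant end of the path, with C1-O4 at 1.49 Å (bond order 0.97).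

At 95% of that stretch the path is not yet at its end: the energy there lies 8.9 kcal/mol above the minimum at the product end of the path. For the whole step the calculation gives a reaction energy in electronic energy between the minima at the two ends of the path at B3LYP-D3(BJ)/def2-SVP in the gas phase that comes to -29.4 kcal/mol. With the geometries unchanged, a better level, ωB97M-V/def2-TZVP, gives this step a reaction energy of -38.1 kcal/mol.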